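`C[CH2:7][N:2]1C[C@H:4]1C`

Which bonds change in this step, and how high is its barrier? An ethyl group sits on the ring nitrogen N2 and a methyl group on the ring carbon C4, and the step as drawn is `C[CH2:7][N:2]1C[C@H:4]1C>>C[CH-:7][N+:2]1=[C:4](C)C1.[H][H]`. This step is classed by the bonds that change in it: a hydrogen-hydrogen bond forms, two carbon-hydrogen bonds break and a carbon-nitrogen single bond becomes a double bond; the other members are steps that start from one molecule, taken from two public data sets and computed anew, that share this pattern. Of a structure only the changing bonds, and which of them have an atom in common, decide on membership; 7 non-hydrogen atoms is the largest member's size.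

The reactant holds a three-membered ring of one nitrogen and two carbons. C7 is the methylene carbon of the ethyl group: it is bonded to N2 and to the terminal methyl group, and it carries two hydrogens, H7 among them. C4 is bonded to N2, to the ring methylene carbon and to its methyl group, and it carries a single hydrogen, H4. N2 stands between the two reacting carbons. C7-H7 breaks and C4-H4 breaks in the same step, and H7-H4 forms, which gives the second product, `[H][H]`. The other product, `C[CH-:7][N+:2]1=[C:4](C)C1`, has a double bond from N2 to C4 and a positive formal charge on N2. In it C4 bears its methyl group and no hydrogen, while C7 bears a negative formal charge, its methyl group and one hydrogen.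

Gas phase, electronic energies, barriers from the minimum at the reactant end of the path; the geometries come from B3LYP-D3(BJ)/def2-SVP. Between B3LYP-D3(BJ)/def2-SVP and ωB97M-V/def2-TZVP this step's barrier moves by +9.5 kcal/mol: from 79.6 kcal/mol to 89.1 kcal/mol. Its class, 49 steps computed alike, has a median of +8.4 kcal/mol for that change, with eight of ten from +6.3 kcal/mol to +10.4 kcal/mol: this step lies inside that span. An estimate for a next step of the class computed alike: its barrier at B3LYP-D3(BJ)/def2-SVP and the class's median on top, 2.1 kcal/mol either way, for the barrier at ωB97M-V/def2-TZVP; eight of ten or more of the counted steps bear that out. Left as it stands, this step's 79.6 kcal/mol at B3LYP-D3(BJ)/def2-SVP lies 9.5 kcal/mol from its barrier at ωB97M-V/def2-TZVP; the sum with the median, 88.0 kcal/mol, is 1.1 kcal/mol off, within the allowance. This step is one of the 49 steps counted.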